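The isopropyl member, as drawn: `C[C:3]#[CH:7].CC(C)[S:2][OH:8]>>CC(C)[S@:2](/[CH:7]=[CH:3]/C)=[O:8]`. The cyclopentyl member, as drawn: `C[C:3]#[CH:7].C1CCC([S:2][OH:8])C1>>C/[CH:3]=[CH:7]/[S@:2](C1CCCC1)=[O:8]`. Taken from left to right as drawn, each of the two reactions is a syn addition of a sulfenic acid to an alkyne over five centres, giving the vinyl sulfoxide.

Same in both members: the alkyne on the left-hand side, with C3 carrying the methyl group and C7 as the terminal carbon. Its partner there is the sulfenic acid, with S2 bonded to O8 and O8 bonded to H8. That makes two molecules on the left-hand side of each reaction and one on the right-hand side, the vinyl sulfoxide, where an alkene unit is attached through C7 to S2.

Bonds the right-hand side has and the left-hand side lacks: C3-H8 and C7-S2. Gone on the right-hand side: O8-H8. So two bonds form and one breaks, the same three in both members. C3-C7 is drawn triple on the left-hand side and double on the right-hand side. The sulfur-oxygen bond is drawn single on the left-hand side and double on the right-hand side.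

The one group that changes between the members is the one on S2: isopropyl in the isopropyl member, the five-membered carbon ring in the cyclopentyl member. On both sides of each reaction it sits directly on S2, an atom whose bonds change, and it is attached through one of its own carbons.

For both members the reaction energy is taken between the separate, relaxed molecules of the two sides, right-hand side less left-hand side; what is compared throughout is the reaction energy at B3LYP-D3(BJ)/def2-SVP in the gas phase; the four numbers rest on the structures optimised at B3LYP-D3(BJ)/def2-SVP, on which the harmonic frequencies are computed at the same level; which member has the lower, that is the more negative, reaction energy is said only for differences above 1.0 kcal/mol; the conditions behind a free energy are an ideal gas at 1 atm for each molecule, and 298.15 K; where two molecules become one, the free motion of two is traded for vibration in one, and the entropy so lost puts the reaction energy in free energy above the electronic one.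

The isopropyl member's reaction energy in electronic energy amounts to -26.1 kcal/mol, the cyclopentyl member's to -27.7 kcal/mol; the cyclopentyl member's reaction energy is the lower of the two, by 1.6 kcal/mol.

In free energy the reaction energy of the isopropyl member is -12.0 kcal/mol and that of the cyclopentyl member -13.2 kcal/mol; the difference comes to 1.2 kcal/mol, and the lower value belongs to the cyclopentyl member.

The difference, the cyclopentyl member's reaction energy less the isopropyl member's, is itself a reaction energy: that of a formal exchange, the cyclopentyl member's reaction run forwards and the isopropyl member's run backwards.

The step from electronic energy to free energy changes the reaction energy of the isopropyl member by +14.1 kcal/mol and that of the cyclopentyl member by +14.5 kcal/mol; that takes the difference from -1.6 kcal/mol to -1.2 kcal/mol: a change of 0.4 kcal/mol.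

For 279 counted pairs from 200 reactions of the class, this change of the kind of energy shifts a reaction energy by 14.5 kcal/mol and the difference within a pair by 0.4 kcal/mol, median sizes; in eight pairs out of ten the difference changes by at most 0.7 kcal/mol; of 191 pairs with a lower member in electronic energy, that member is still the lower in free energy in 178, the other one in none, and the call is too close in 13; the pairs counted for the class include this pair.

Given a further pair from this class, take the difference in free energy to be its value in electronic energy: within 0.7 kcal/mol of that value eight times out of ten; of the 191 ranked pairs the ranking survives in 178; single reaction energies are shifted at least twice as much, 14.5 kcal/mol against 0.4 kcal/mol in the median; the counts compare one setting with the other and give no verdict on the harmonic treatment.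

This pair: a change of 0.4 kcal/mol in the difference, within the 0.7 kcal/mol that covers eight pairs in ten; in electronic energy as in free energy, the lower reaction energy belongs to the cyclopentyl member.

How often such an estimate holds was counted on some computed cases of the class; for further cases it may hold less often.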